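The forecaster could see the structures, the bonds that change, the level and the medium. It could see no barrier, no bond length and no charge from the calculation. The drawing in front of it was this: `C/[N+:8]([CH2-:5])=[CH:7]\[C:1](C)=O.C1COC([C:2]#[CH:9])O1>>C[N:8]1[CH2:5][C:2](C2OCCO2)=[CH:9][C@H:7]1[C:1](C)=O`.

The step drawn here, read from left to right, is a 1,3-dipolar cycloaddition of an azomethine ylide to an alkyne.

Partner A is `[CH2-:5]/[N+:8](C)=[CH:7]/[C:1](C)=O`, which bears C1, C5, C7 and N8, and partner B is `[CH:9]#[C:2]C1OCCO1`, which bears C2 and C9. Partner A is a chain of three atoms, C5, N8 and C7, with the positive charge drawn on N8 and the negative charge drawn on C5. N8 also carries a methyl group. C7 carries one hydrogen and an acetyl group, joined through C1. Partner B has a triple bond between C2 and C9. Its side group is a five-membered ring with two oxygen atoms. This group stands on C2, and C9 carries a hydrogen. Two bonds form in this step: C7-C9 and C5-C2. The product is a five-membered ring with one nitrogen atom, and it has a double bond where partner B had its triple bond, while the C7-N8 double bond has become a single bond. The acetyl group stays on C7, and the methyl group stays on N8.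

The forecaster reasoned that the acetyl group would spread negative charge onto its oxygen and leave C7 the less nucleophilic end of the ylide. The forecaster judged the bare methylene carbon C5 to be the nucleophilic end. The forecaster thought the alkyne only mildly polarised, with a weak inductive pull from the ring carbon on C2. From this it expected both forming bonds to be long at the saddle point, with C5-C2 the shorter of the two. The forecaster reasoned that a stabilised partner A and an unactivated partner B would push the barrier up, and it thought a concerted closure would keep that barrier in check. The forecaster concluded that long forming bonds and retained triple-bond character would mark an early transition state.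

Now to the calculation, starting with the geometry. The saddle point that it locates is a structure with a single imaginary frequency of 322i cm-1. Its shape is s-cis, with the oxygen of the carbonyl group on C7 on the same side of its bond to C7 as the double bond to N8.

The optimised structure has C7-C9 measuring 2.50 Å at the transition state. The forecast of 2.40 Å for C7-C9 proved 0.10 Å too short, which counts as a hit. On the methylene side of partner A, the same structure has C5-C2 measuring 2.31 Å. The forecast of 2.25 Å for C5-C2 proved 0.06 Å too short, which counts as a hit. Set side by side, C7-C9 at the transition state, 2.50 Å, is longer than C5-C2, 2.31 Å. The motion over the saddle point involves both bonds: of the stretching of the two forming bonds in the imaginary mode, C5-C2 makes up 70%.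

Next comes the question of height. For the energies, here the level is ωB97M-V/def2-TZVP//B3LYP-D3(BJ)/def2-SVP in the gas phase, energies are told in electronic energy and a barrier is measured from the complex of the two partners, save where something else is named. The climb to this structure comes out as a barrier of 7.9 kcal/mol at ωB97M-V/def2-TZVP//B3LYP-D3(BJ)/def2-SVP in the gas phase, in electronic energy, above the complex of the two partners. The blind forecast of 15.0 kcal/mol for the barrier in electronic energy above the complex of the two partners at ωB97M-V/def2-TZVP//B3LYP-D3(BJ)/def2-SVP in the gas phase proved 7.1 kcal/mol too high. Over the whole step, the calculation gives a -70.9 kcal/mol reaction energy at ωB97M-V/def2-TZVP//B3LYP-D3(BJ)/def2-SVP in the gas phase, in electronic energy, between the minima at the two ends of the path.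

Now the orbitals of the two partners. Partner A has the HOMO of partner A at -5.2 eV at B3LYP-D3(BJ)/def2-SVP and the LUMO of partner A at -1.5 eV at B3LYP-D3(BJ)/def2-SVP. Partner B has the HOMO of partner B at -7.3 eV at B3LYP-D3(BJ)/def2-SVP and the LUMO of partner B at 0.6 eV at B3LYP-D3(BJ)/def2-SVP. Read across the two partners, the gap from the HOMO of partner A to the LUMO of partner B at B3LYP-D3(BJ)/def2-SVP, 5.8 eV, and the gap from the HOMO of partner B to the LUMO of partner A at B3LYP-D3(BJ)/def2-SVP, 5.8 eV, are about the same.

What remains is the electron count at the saddle point, and for that, charges are IAO charges and bond orders are Wiberg bond orders in the IAO basis, at B3LYP-D3(BJ)/def2-SVP. Between the two partners, partner A has given up 0.12 e of charge at the transition state, and partner B has taken up 0.12 e of charge at the transition state. Among the bonds already present, the structure shows C9-C2 with a bond order of 2.59 at the transition state, C7-C1 with a bond order of 1.17 and C5-N8 with a bond order of 1.40. The new bonds show C7-C9 with a bond order of 0.21 and C5-C2 with a bond order of 0.26. Counted against the whole path, C7-C9 stands at 21% of its change in bond order, and C5-C2 stands at 26% of its change in bond order. The two forming bonds have made 23% of their change in bond order on average. C5-C2 and C7-C9 are about equally far along at the transition state.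

Where on the path does this structure stand? The blind forecast that the transition state would be early holds: this is an early transition state.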